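Take `CO[C:6]([CH2:5][CH2:9][C:2](Cl)=[CH2:8])=[CH2:4]>>CO[C:6](=[CH2:5])[CH2:4][CH2:8][C:2](Cl)=[CH2:9]`: one bond has to be made, C8-C4, and one has to be broken, C9-C5. In the same step C2-C9 rises to a double bond, C5-C6 rises to a double bond, C8-C2 drops to a single bond and C6-C4 drops to a single bond. The methoxy group stays on C6 and the chlorine stays on C2. As drawn, from left to right, this step is a Cope rearrangement. The molecules on the two sides of this step are the same, though atoms have changed places: the step is degenerate.

At the saddle point the reacting atoms form a ring of six atoms, in a chair. A chemist planning around this step wants one number for the climb to that point. How high is it, and does the number stay put when the kind of energy, the method or the medium changes? Unless something else is named, an energy here is an electronic energy at ωB97M-V/def2-TZVP on geometries from B3LYP-D3(BJ)/def2-SVP in the gas phase and a barrier is counted from the reactant at its lowest located minimum. The plain figure for this step is a barrier of 39.7 kcal/mol above the reactant at its lowest located minimum, in electronic energy at ωB97M-V/def2-TZVP//B3LYP-D3(BJ)/def2-SVP in the gas phase.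

Now go through the kinds of energy, one at a time. Next comes a barrier of 39.2 kcal/mol above the reactant at its lowest located minimum, in electronic energy with zero-point energy at ωB97M-V/def2-TZVP//B3LYP-D3(BJ)/def2-SVP in the gas phase. The same saddle point then carries a barrier of 38.6 kcal/mol above the reactant at its lowest located minimum, in enthalpy at ωB97M-V/def2-TZVP//B3LYP-D3(BJ)/def2-SVP in the gas phase. After that stands a barrier of 40.9 kcal/mol above the reactant at its lowest located minimum, in free energy (harmonic, 1 atm) at ωB97M-V/def2-TZVP//B3LYP-D3(BJ)/def2-SVP in the gas phase. The treatment of low modes after Grimme places the entropy of each vibration between that of a harmonic oscillator and that of a free rotor, the softer the vibration the closer to the rotor, and it leaves zero-point energy and enthalpy harmonic. That treatment brings a barrier of 40.0 kcal/mol above the reactant at its lowest located minimum, in free energy (low modes after Grimme, 1 atm) at ωB97M-V/def2-TZVP//B3LYP-D3(BJ)/def2-SVP in the gas phase. The standard state is the remaining choice, and it brings a barrier of 40.9 kcal/mol above the reactant at its lowest located minimum, in free energy (harmonic, 1 M) at ωB97M-V/def2-TZVP//B3LYP-D3(BJ)/def2-SVP in the gas phase. For the low-mode treatment, the figure is a barrier of 40.0 kcal/mol above the reactant at its lowest located minimum, in free energy (low modes after Grimme, 1 M) at ωB97M-V/def2-TZVP//B3LYP-D3(BJ)/def2-SVP in the gas phase.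

Now hold the structures still and change the method. Level after level on the same structures (the saddle point and the minima on both sides, from B3LYP-D3(BJ)/def2-SVP), the barrier in electronic energy above the reactant at its lowest located minimum in the gas phase reads 34.3 kcal/mol at B3LYP-D3(BJ)/def2-SVP, 35.2 kcal/mol at B3LYP-D3(BJ)/def2-TZVP, 32.5 kcal/mol at PBE0-D3(BJ)/def2-SVP, 38.2 kcal/mol at ωB97X-D/def2-TZVP and 39.7 kcal/mol at ωB97M-V/def2-TZVP. Against the method that produced the geometries, going from B3LYP-D3(BJ)/def2-SVP to B3LYP-D3(BJ)/def2-TZVP//B3LYP-D3(BJ)/def2-SVP, in electronic energy in the gas phase, moves the barrier, counted from the reactant at its lowest located minimum, by 0.9 kcal/mol: the two values count as about the same. On the same footing, going from B3LYP-D3(BJ)/def2-SVP to PBE0-D3(BJ)/def2-SVP//B3LYP-D3(BJ)/def2-SVP, in electronic energy in the gas phase, lowers the barrier, counted from the reactant at its lowest located minimum, by 1.8 kcal/mol. Likewise, going from B3LYP-D3(BJ)/def2-SVP to ωB97X-D/def2-TZVP//B3LYP-D3(BJ)/def2-SVP, in electronic energy in the gas phase, raises the barrier, counted from the reactant at its lowest located minimum, by 3.9 kcal/mol.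

Last comes the medium, in four continuum treatments. First, at B3LYP-D3(BJ)/def2-SVP, in electronic energy, a conductor-like polarizable continuum model of acetonitrile in place of the gas phase lowers the barrier, counted from the reactant at its lowest located minimum, by 1.1 kcal/mol. Second, at B3LYP-D3(BJ)/def2-SVP, in electronic energy, the SMD (solvation model based on density) continuum model of acetonitrile in place of the gas phase lowers the barrier, counted from the reactant at its lowest located minimum, by 2.1 kcal/mol. Third, at B3LYP-D3(BJ)/def2-SVP, in electronic energy, a conductor-like polarizable continuum model of toluene in place of the gas phase moves the barrier, counted from the reactant at its lowest located minimum, by 0.6 kcal/mol: the two values count as about the same. Fourth, at B3LYP-D3(BJ)/def2-SVP, in electronic energy, the SMD (solvation model based on density) continuum model of toluene in place of the gas phase lowers the barrier, counted from the reactant at its lowest located minimum, by 1.5 kcal/mol.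

Where does the step lead? The step has a -5.2 kcal/mol reaction energy between the minima at the two ends of the path, in electronic energy at ωB97M-V/def2-TZVP//B3LYP-D3(BJ)/def2-SVP in the gas phase. It also has a -5.3 kcal/mol reaction energy between the minima at the two ends of the path, in electronic energy at B3LYP-D3(BJ)/def2-SVP in the gas phase.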